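`C[Si](C)(C)[c:7]1nc[cH:8][n:1][n:9]1.Br[C:5]#[CH:4]`

Student: How does this triazine turn into a pyridine when it meets the bromoalkyne?

Tutor: Start with the bonds that have to be made and broken. Two bonds must be made: C7-C5 forms, and C8-C4 forms. Two must be broken: C7-N9 breaks, and N1-C8 breaks. Here is the step as drawn: `C[Si](C)(C)[c:7]1nc[cH:8][n:1][n:9]1.Br[C:5]#[CH:4]>>C[Si](C)(C)[c:7]1nc[cH:8][cH:4][c:5]1Br.[N:1]#[N:9]`. The triazine `C[Si](C)(C)[c:7]1nc[cH:8][n:1][n:9]1` has a six-membered ring holding three nitrogens and three carbons. In that ring, C7 carries the trimethylsilyl group and is bonded to N9, C8 carries a hydrogen and is bonded to N1, and N9 is bonded to N1. Cutting C7-N9 and N1-C8 frees that pair of nitrogens, so they can leave as `N#N`. On the other partner, C5 carries the bromine and C4 carries a hydrogen. C5-C4 is drawn as a triple bond in `[CH:4]#[C:5]Br` and as a ring bond in `C[Si](C)(C)[c:7]1nc[cH:8][cH:4][c:5]1Br`. The new ring runs through C7, the remaining nitrogen, the unlabelled carbon, C8, C4 and C5. The remaining nitrogen and the unlabelled carbon stay as they are drawn, and the silyl group and the bromine end up on neighbouring ring atoms.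

The step drawn here, read from left to right, is a Diels-Alder reaction of a triazine or pyridazine with an alkyne in which dinitrogen leaves in the same kinetic step. From the saddle point the path followed at this level leads down to the aromatic ring and dinitrogen and passes the bicyclic adduct's geometry without stopping at a minimum.

Now to the path, with two conventions to keep in mind. The bond orders are of Wiberg's kind, in the IAO basis. What follows is electronic energy at B3LYP-D3(BJ)/def2-SVP in the gas phase, with each barrier counted from the complex of the two partners, wherever nothing else is named.

Where does the transition state lie? 16% of the stretch of the path in which the bonds change lies before the transition state. The four forming and breaking bonds have made 19% of their change in bond order at the transition state, on average: by that measure (under 40% early, over 60% late) it is early; where it lies on the way, in per cent of the stretch, is another measure.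

Now read C7-C5 and C8-C4, then C7-N9 and N1-C8. 16% into the stretch of the path in which the bonds change, the electronic energy at B3LYP-D3(BJ)/def2-SVP in the gas phase stands at 27.1 kcal/mol above the complex of the two partners; C7-C5 is 2.36 Å long (bond order 0.28), C8-C4 is 2.11 Å long (0.37), C7-N9 is 1.39 Å long (1.24), N1-C8 is 1.38 Å long (1.25). The calculation gives the step a barrier of 27.1 kcal/mol above the complex of the two partners, in electronic energy at B3LYP-D3(BJ)/def2-SVP in the gas phase. Beside it stands a barrier of 30.4 kcal/mol above the complex of the two partners, in electronic energy at ωB97M-V/def2-TZVP//B3LYP-D3(BJ)/def2-SVP in the gas phase.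

Do the bonds that form and the bonds that break change together, or one after the other? Along the path N1-C8 lags behind C8-C4, and along the path C7-N9 lags behind C7-C5. Along the path C7-N9 and N1-C8 change together. The path runs in two stages through a single transition state, with no minimum between them.

At what point does each bond reach the middle of its change? C8-C4 is half changed at 29% of the stretch of the path in which the bonds change, and C7-C5 is half changed at 35% of that stretch. For the ring bonds that break, C7-N9 is half changed at 65% of that stretch, and N1-C8 is half changed at 65% of that stretch.

Now go back to the same four bonds, and look at C7-N9 and N1-C8 in particular. 98% into the stretch of the path in which the bonds change, the electronic energy at B3LYP-D3(BJ)/def2-SVP in the gas phase stands at 72.3 kcal/mol below the complex of the two partners; C7-C5 is 1.42 Å long (bond order 1.31), C8-C4 is 1.41 Å long (1.37), C7-N9 is 2.29 Å long (0.10), N1-C8 is 2.30 Å long (0.09). The path goes on beyond the point at 98% of that stretch: the energy there is still 30.4 kcal/mol above the minimum at the product end of the path. The step has a reaction energy of -102.7 kcal/mol between the minima at the two ends of the path, in electronic energy at B3LYP-D3(BJ)/def2-SVP in the gas phase.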